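Note to self, for later: start with what sits on the reacting atoms in `C[N:6]([C:8](c1ccc(Br)cc1)=[O:9])[SiH:5](C)C>>C/[N:6]=[C:8](\c1ccc(Br)cc1)[O:9][SiH:5](C)C`. As drawn, from left to right, this step is a 1,3-shift of a silyl group from nitrogen to oxygen.

N6 is a tertiary amide nitrogen with three neighbours: a methyl group, the carbonyl carbon C8 and the silicon Si5. C8 carries O9 as its carbonyl oxygen, and its third neighbour, next to N6 and O9, is a phenyl ring with a bromine para to the point of attachment. Si5 carries one hydrogen and two methyl groups, and N6 is its fourth neighbour. O9 is bonded to C8 and to nothing else on the left.

Read the four reacting atoms as a chain: Si5, N6, C8, O9. Silicon stands at one end and the oxygen at the other, with two atoms between them. One molecule stands on each side of the arrow, with the same atoms on both sides and no formal charge on either side.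

Four bonds change, all within that chain. Si5-O9 forms, closing the gap between the two ends. Si5-N6 breaks. N6-C8 rises to a double bond, and C8-O9 drops to a single bond.

What is new in the product is the silicon-oxygen link and the carbon-nitrogen double bond. N6 now bears the methyl group and C8 alone, with that methyl drawn trans to O9. C8 bears the bromophenyl ring, N6 and O9. O9 bridges C8 and Si5, and Si5 still has its hydrogen and two methyl groups.

The geometries come from B3LYP-D3(BJ)/def2-SVP; the barriers, electronic energies in the gas phase, count from the reactant at its lowest located minimum. -1.3 kcal/mol: by so much this step's barrier moves from M06-2X/def2-TZVP, 14.0 kcal/mol, to ωB97M-V/def2-TZVP, 12.7 kcal/mol. The 92 steps of its class computed alike show -1.3 kcal/mol in the median for that change, eight of ten between -1.7 kcal/mol and -0.8 kcal/mol: this step lies inside that span. In eight of ten or more of these steps the class's median, added to the barrier at M06-2X/def2-TZVP, gave the barrier at ωB97M-V/def2-TZVP to within 0.5 kcal/mol: on a next step of the class computed alike allow for that much. On this step itself 14.0 kcal/mol with the median added gives 12.7 kcal/mol, 0.0 kcal/mol from the 12.7 kcal/mol at ωB97M-V/def2-TZVP: within that allowance; without the median added the miss is 1.3 kcal/mol; this step is one of the 92 steps counted.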